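Look at the bonds. In `C/[N:3]=[C:8](\C)[CH-:5][N+:6]#[C:4]C(F)F>>C[n:3]1[c:8](C)[cH:5][n:6][c:4]1C(F)F` the one new bond is C4-N3, and no bond breaks outright. The rest is a reshuffle inside the open chain: C8-N3 drops to a single bond, C5-C8 rises to a double bond, and C4-N6, drawn triple in the reactant, ends up as a ring bond. As drawn, from left to right, this step is a ring closure of a C-imidoyl nitrile ylide to an imidazole.

C5 carries the formal negative charge in the open chain and N6 the formal positive charge, and the product drawing has neither. C4 holds the difluoromethyl group, C8 a methyl group and N3 another methyl group, and all three stay on those atoms. The product is a five-membered ring.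

Anyone planning to make this ring wants a few things settled. How high is the climb to close it? From which point does that count start? And how far does the number move when another method is used on the same structures?

For the energies, the level is ωB97M-V/def2-TZVP//B3LYP-D3(BJ)/def2-SVP in the gas phase and the energies are given in electronic energy, unless something else is named; a barrier is counted from the reactant at its lowest located minimum. The ring closure costs a barrier of 2.3 kcal/mol in electronic energy above the reactant at its lowest located minimum at ωB97M-V/def2-TZVP//B3LYP-D3(BJ)/def2-SVP in the gas phase.

One molecule goes in, so there are no separated partners to count from. The reactant end of the path is a starting point of its own, though. The calculation has a barrier of 1.4 kcal/mol in electronic energy above the minimum at the reactant end of the path at ωB97M-V/def2-TZVP//B3LYP-D3(BJ)/def2-SVP in the gas phase.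

Next, keep the structures and swap the method. With the saddle point and the minima on both sides kept as optimised at B3LYP-D3(BJ)/def2-SVP, the barrier in electronic energy above the reactant at its lowest located minimum in the gas phase comes to 2.4 kcal/mol at B3LYP-D3(BJ)/def2-SVP, 3.7 kcal/mol at B3LYP/6-31G(d), 2.4 kcal/mol at ωB97X-D/6-311+G(d,p) and 2.3 kcal/mol at ωB97M-V/def2-TZVP. Now take each method against the one that made the geometries. Going from B3LYP-D3(BJ)/def2-SVP to B3LYP/6-31G(d)//B3LYP-D3(BJ)/def2-SVP, in electronic energy in the gas phase, raises the barrier, counted from the reactant at its lowest located minimum, by 1.3 kcal/mol. A second method goes against that same reference. Going from B3LYP-D3(BJ)/def2-SVP to ωB97X-D/6-311+G(d,p)//B3LYP-D3(BJ)/def2-SVP, in electronic energy in the gas phase, moves the barrier, counted from the reactant at its lowest located minimum, by 0.0 kcal/mol, which counts as about the same.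

Where does the step lead? It leads to the imidazole `Cc1cnc(C(F)F)n1C`. The closure shows a reaction energy of -63.0 kcal/mol in electronic energy between the minima at the two ends of the path at B3LYP-D3(BJ)/def2-SVP in the gas phase. The step has a reaction energy of -66.9 kcal/mol in electronic energy between the minima at the two ends of the path at ωB97M-V/def2-TZVP//B3LYP-D3(BJ)/def2-SVP in the gas phase.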